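Student: In `O[C@H:9]1[CH2:8][C@H:1]2C[C@H:2]21>>O/[CH:9]=[CH:2]/C[CH:1]=[CH2:8]`, which bonds change, and how far does the barrier of this step depend on the kind of calculation?

Tutor: C9-C8 breaks, C1-C2 breaks, C9-C2 rises to a double bond, and C8-C1 rises to a double bond. In this step, as in every member of its class, two carbon-carbon bonds break and two carbon-carbon single bonds become double bonds; the members are steps that start from one molecule, all from two public data sets and recomputed here. Of a structure only the changing bonds, and which of them have an atom in common, decide on membership; 10 non-hydrogen atoms is the largest member's size. Now look at the reactant, a bicyclic alcohol with five ring carbons. C9, C8, C1 and C2 make up its four-membered ring. C1 and C2 also belong to a three-membered ring, closed by an unlabelled methylene carbon that bridges them, and C1-C2 is the bond the two rings share. C9 bears the hydroxyl group and one hydrogen, C8 is a methylene carbon with two hydrogens, and C1 and C2 bear one hydrogen each. Three stereocentres are drawn, at C9, C1 and C2. At the saddle point the reacting atoms C9, C8, C1 and C2 form a ring of four atoms. The product has no ring: it is an open chain of five carbons. At one end it is an enol, with the hydroxyl group on C9 of the new C9-C2 double bond, drawn trans. At the other end C8 is a methylene end of the new C8-C1 double bond.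

Gas phase, electronic energies, barriers from the minimum at the reactant end of the path; the geometries come from B3LYP-D3(BJ)/def2-SVP. Between B3LYP-D3(BJ)/def2-SVP and ωB97M-V/def2-TZVP this step's barrier moves by +5.3 kcal/mol: from 46.0 kcal/mol to 51.3 kcal/mol. Over 67 steps of the class, computed alike, that change has a median of +4.6 kcal/mol; its middle eight tenths run from +2.3 kcal/mol to +6.7 kcal/mol: this step lies inside that span. An estimate for a next step of the class computed alike: its barrier at B3LYP-D3(BJ)/def2-SVP and the class's median on top, 2.3 kcal/mol either way, for the barrier at ωB97M-V/def2-TZVP; eight of ten or more of the counted steps bear that out. Left as it stands, this step's 46.0 kcal/mol at B3LYP-D3(BJ)/def2-SVP lies 5.3 kcal/mol from its barrier at ωB97M-V/def2-TZVP; once the median is added the distance is 0.7 kcal/mol (the sum: 50.6 kcal/mol): within the allowance. This step is one of the 67 steps counted.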